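Exam question: which bonds change in the step `C[N:1](C)[C:8](=[O:9])[C:2](=O)NO>>[O+:9]#[C-:8].C[N:1](C)[C:2](=O)NO`, and what barrier does the calculation assign to it?

Next to the reacting atoms the drawing shows two methyl groups on N1 and a hydroxyamino group on C2, and the bonded carbons C2 and C8 each carry a doubly bonded oxygen, O9 being the one on C8. A class here gathers steps in which the same bonds change; in this step a carbon-nitrogen bond forms, a carbon-carbon bond breaks, a carbon-nitrogen bond breaks and a carbon-oxygen double bond becomes a triple bond; its fellow members are steps that start from one molecule, from a public data set, recomputed here. The sorting looks at the changing bonds and at which of them share an atom, at nothing beyond in the molecule; the members hold up to 10 non-hydrogen atoms.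

The reactant is one open-chain molecule. N1 is an amide nitrogen, bonded to its two methyl carbons and to C8. C8 is a carbonyl carbon, bonded to N1, O9 and C2. C2 is a second carbonyl carbon, bonded to C8, to its own oxygen and to the nitrogen of the hydroxyamino group, and that nitrogen bears one hydrogen and the hydroxyl oxygen. In the step, C2-C8 breaks, N1-C8 breaks and N1-C2 forms, while C8-O9 rises to a triple bond. At the saddle point, N1, C2 and C8 form a three-membered ring, and O9 lies outside it. Two molecules result. One is carbon monoxide, made up of C8 and O9 alone, with a formal negative charge on C8 and a formal positive charge on O9. The other has the new N1-C2 bond: C2 now bears N1, its own oxygen and the hydroxyamino nitrogen.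

Measured from the minimum at the reactant end of the path, the two barriers share one level, B3LYP-D3(BJ)/def2-SVP, which also gave geometries and harmonic frequencies; the gas counts as ideal, 1 atm, 298.15 K; in this class one molecule passes through the saddle point. Zero-point energy, thermal enthalpy and entropy all change on the way up; the first two changes, and minus the temperature times the third, make the electronic barrier a free energy of activation. This step's barrier is 73.0 kcal/mol in electronic energy and 71.3 kcal/mol in free energy: a correction of -1.7 kcal/mol. -2.4 kcal/mol is the median correction over 61 of the class's steps, and -3.4 kcal/mol to -1.4 kcal/mol holds four in five of them; the step told here lies inside that range. With 2.4 kcal/mol taken off, the electronic barrier met the barrier in free energy within 1.0 kcal/mol in at least four of five counted steps; the same serves for a further step of the class. Applied here the rule yields 70.6 kcal/mol, the calculation 71.3 kcal/mol; that leaves 0.7 kcal/mol, which is inside the margin.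

How often such an estimate holds was counted on some computed cases of the class; for further cases it may hold less often.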